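Look at `[O:1]1[NH:8][O:5][CH2:7][NH:4]1` with me and ask what a forecaster, given only the drawn structures, thought first. The forecaster pictured the ring coming apart in one motion into a two-atom fragment and a three-atom fragment. You can read the framework yourself. The ring as drawn has five members: O1, N8, O5, C7 and N4. The products are `[NH:4]=[CH2:7]` and `[O-:1][NH+:8]=[O:5]`. Two ring bonds have to go: C7-O5 breaks, and N4-O1 breaks. Between C7 and N4, and likewise between N8 and O5, a single bond is drawn on the left and a double bond on the right.

How high would the climb be? The forecaster reasoned that a ring holding weak nitrogen-oxygen single bonds should be a poorly stabilised starting point. It reasoned too that the three-atom fragment would be costly to make, so that the products should offer no great pull. From these two thoughts the forecaster concluded that the barrier should lie under that of a fragmentation of sturdier partners, yet should still be a real obstacle.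

What about the two breaking bonds? The forecaster expected both distances to fall in the range usual for transition states of this family. It thought that the carbon-oxygen bond should come out the more stretched in absolute length, since it was thought to start from a greater resting length.

And where on the path would the saddle point sit? The forecaster assumed that the two sides would be close in energy, and it reasoned that the transition state should therefore be central.

Now to the computed geometry, bond by bond. Take the carbon-oxygen bond. The optimised structures show a C7-O5 distance of 1.44 Å at the reactant end of the path and a C7-O5 distance of 1.68 Å at the transition state. For this length, the forecast of 2.05 Å for C7-O5 came out 0.37 Å too long. Turn to the nitrogen-oxygen bond that opens the ring on the other side. Here you find an N4-O1 distance of 1.39 Å at the reactant end of the path and an N4-O1 distance of 1.90 Å at the transition state. The forecast of 1.98 Å for N4-O1 came out 0.08 Å too long, which counts as a hit. The guess that the carbon-oxygen bond would be the longer of the two at the transition state does not hold: N4-O1 is the longer.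

Lengths are one way of asking how far a bond has gone; bond orders are another. A word on definitions: the bond orders are of Wiberg's kind, in the IAO basis and the charges are IAO charges, at B3LYP-D3(BJ)/def2-SVP. At the saddle point the calculation finds C7-O5 with a bond order of 0.65 at the transition state and N4-O1 with a bond order of 0.53. What of the bonds that stay in the fragments? You meet C7-N4 with a bond order of 1.32, N8-O1 with a bond order of 1.31 and N8-O5 with a bond order of 1.12. How far along is each breaking bond? C7-O5 has made 29% of its change in bond order, and N4-O1 has made 49% of its change in bond order. Put the pair on one scale: on average the two breaking bonds stand at 39% of their change in bond order. On the location of the saddle point, the blind forecast that the transition state would be central does not hold: the transition state is early.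

You can follow the charges on the atoms as well. On the imine nitrogen the analysis has -0.19 e on N4 at the reactant end of the path and -0.37 e on N4 at the transition state. Its former partner carries -0.26 e on O1 at the reactant end of the path and -0.25 e on O1 at the transition state.

That leaves the energies, and you need the convention for them: barriers are counted from the minimum at the reactant end of the path; unless something else is named they are given in electronic energy, in the gas phase, at ωB97M-V/def2-TZVP//B3LYP-D3(BJ)/def2-SVP. What lies at the far end? The path ends with a reaction energy in electronic energy between the minima at the two ends of the path at ωB97M-V/def2-TZVP//B3LYP-D3(BJ)/def2-SVP in the gas phase that comes to -29.2 kcal/mol. At this level the step runs further downhill than the forecaster assumed when it put the two sides close in energy. And the height of the saddle point? On the geometry's own method you get a barrier of 12.9 kcal/mol in electronic energy above the minimum at the reactant end of the path at B3LYP-D3(BJ)/def2-SVP in the gas phase. A second functional yields a barrier of 22.7 kcal/mol in electronic energy above the minimum at the reactant end of the path at M06-2X/def2-TZVP//B3LYP-D3(BJ)/def2-SVP in the gas phase. The reference method of this account has a barrier of 20.8 kcal/mol in electronic energy above the minimum at the reactant end of the path at ωB97M-V/def2-TZVP//B3LYP-D3(BJ)/def2-SVP in the gas phase. As to that number, the blind forecast of 33.0 kcal/mol for the barrier in electronic energy above the minimum at the reactant end of the path at ωB97M-V/def2-TZVP//B3LYP-D3(BJ)/def2-SVP in the gas phase came out 12.2 kcal/mol too high.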